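Study note, starting with the groups at the reacting atoms in `C[N-:3][N+:8]#[C:9]C(F)(F)F.C=[C:2]=[CH2:5]>>C=[C:2]1[N:3](C)[N:8]=[C:9](C(F)(F)F)[CH2:5]1`: a methyl group sits on N3, a trifluoromethyl group sits on C9, and C5 is a methylene end carrying only hydrogens. The step drawn here, read from left to right, is a 1,3-dipolar cycloaddition of a nitrile imine to an alkene. The nitrile imine `C[N-:3][N+:8]#[C:9]C(F)(F)F` is an open chain with the formal minus charge on N3 and the formal plus charge on N8, and N8 is triple-bonded to C9. Its partner `C=[C:2]=[CH2:5]` is allene: C2 is the central carbon, double-bonded to C5 on one side and to an unlabelled methylene carbon on the other. Two bonds form, C9-C5 and N3-C2, and they tie the two ends of the nitrile imine to neighbouring allene carbons. C5-C2 drops to a single bond. C9-N8, triple in the reactant, is drawn double in the product. The product `C=[C:2]1[CH2:5][C:9](C(F)(F)F)=[N:8][N:3]1C` carries no formal charges and contains a five-membered ring made of C2, N3, N8, C9 and C5, with C2 bearing a double bond to the carbon outside the ring. The barriers told here are electronic energies, all at B3LYP-D3(BJ)/def2-SVP; every structure stays as optimised in the gas phase; a solvent model changes the energy alone; as its zero a barrier has the separated molecules. For this step the calculation gives a barrier of 4.9 kcal/mol in the gas phase and of 5.8 kcal/mol in a conductor-like polarizable continuum model of toluene: a change of +0.9 kcal/mol. Across the 217 steps counted in this class, the barrier shifts by a median of +1.2 kcal/mol, in eight of ten steps by +0.8 kcal/mol to +1.7 kcal/mol; this step, itself counted, lies within that span. If a further step of this class is in question, add 1.2 kcal/mol to its barrier in the gas phase to estimate the one in the conductor-like model of toluene; the margin on that is 0.5 kcal/mol, the span's greatest distance from the median; the margin is as wide as the shift scatters in the class and says nothing of a model's accuracy. This step's barrier by the rule is 4.9 kcal/mol plus 1.2 kcal/mol, which is 6.1 kcal/mol, beside 5.8 kcal/mol computed in the conductor-like model of toluene; the two lie 0.3 kcal/mol apart, inside the margin; with nothing added the gap would be 0.9 kcal/mol.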